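`c1cc([C@@H:3]([CH3:2])[O:8][CH:7]=[O:6])ccn1`

H2-O6, H2-C2 and C3-O8 are the bonds to be made and broken in `c1cc([C@@H:3]([CH3:2])[O:8][CH:7]=[O:6])ccn1>>c1cc([CH:3]=[CH2:2])ccn1.[O:8]=[CH:7][OH:6]`. The step drawn here, read from left to right, is an ester pyrolysis (syn elimination of an acid from a carboxylic or carbonic ester). On the left stands one molecule, `[CH3:2][C@@H:3]([O:8][CH:7]=[O:6])c1ccncc1`: a formate ester in which C3 carries a hydrogen, the methyl carbon C2, the ester oxygen O8 and a pyridine ring, attached through the ring carbon para to the nitrogen. O8 is joined to the formyl carbon C7, which bears one hydrogen and the carbonyl oxygen O6. On the right stand two molecules: `[CH2:2]=[CH:3]c1ccncc1`, a pyridine with a vinyl group at that same ring position, and formic acid, `[O:8]=[CH:7][OH:6]`. H2 is one of the three hydrogens of the methyl group; it passes from C2 to O6, and H2-O6 is the new bond. C3-O8 breaks, and this parts the two product molecules. C2-C3 rises to a double bond, with C2 as its methylene end. O8-C7 rises to a double bond and C7-O6 drops to a single bond. O6, the carbonyl oxygen of the ester, is the hydroxyl oxygen of the acid, and O8 is the carbonyl oxygen of the acid. The stereocentre at C3 is gone on the product side. At the transition state, H2, C2, C3, O8, C7 and O6 form a ring of six atoms. One set of geometries, optimised at B3LYP-D3(BJ)/def2-SVP, serves both levels; by reaction energy is meant the difference between the separate, relaxed molecules of the two sides; the energies are electronic, in the gas phase. This step's reaction energy is 14.7 kcal/mol at B3LYP/def2-SVP and 19.1 kcal/mol at B3LYP-D3(BJ)/def2-SVP, a shift of +4.4 kcal/mol. Within the class, over 220 counted steps, the shift has a median of +4.8 kcal/mol, eight of ten from +3.9 kcal/mol to +6.5 kcal/mol; this step is among those counted and lies inside that span. On a further step of the class, its reaction energy at B3LYP/def2-SVP plus 4.8 kcal/mol stands for the one at B3LYP-D3(BJ)/def2-SVP, give or take 1.7 kcal/mol, as far as that span reaches from the median; it is the shift's spread that the margin measures: how near either level comes to the true value is another matter. For this step the rule yields 14.7 kcal/mol plus 4.8 kcal/mol, that is 19.5 kcal/mol; the calculation at B3LYP-D3(BJ)/def2-SVP has 19.1 kcal/mol; the difference, 0.4 kcal/mol, is inside the margin.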